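Start with what sits on the atoms that react: `CC(=O)[C:3]#[N+:5][O-:6].c1cncc([C:2]#[CH:9])c1>>CC(=O)[c:3]1[n:5][o:6][cH:9][c:2]1-c1cccnc1`. The step drawn here, read from left to right, is a 1,3-dipolar cycloaddition of a nitrile oxide to an alkyne.

In the nitrile oxide, C3 carries an acetyl group: the ketone carbonyl stands directly on C3, with a methyl group on its other side. C3 is triply bonded to N5. N5 bears a formal plus charge, and O6, singly bonded to N5, bears a formal minus charge. The alkyne partner is a pyridine with an ethynyl group on the ring. That group hangs on a ring carbon with one other ring carbon between it and the ring nitrogen. Of the two alkyne carbons, C2 is joined directly to the pyridine ring, and C9 is the open end of the alkyne and bears its one hydrogen.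

Two bonds form in this step, and neither partner loses an atom. C3-C2 joins the carbon with the acetyl group to the carbon with the pyridine ring. O6-C9 joins the oxygen of the nitrile oxide to the hydrogen-bearing end of the alkyne. C3-N5 and C2-C9, both drawn triple in the reactants, are bonds of a ring in the product. At the saddle point the reacting atoms form a ring of five atoms.

The product is a neutral isoxazole, with a new five-membered aromatic-drawn ring that holds C3, N5, O6, C9 and C2. In that ring C3 bears the acetyl group, C2 bears the pyridine ring and C9 bears the hydrogen.

Electronic energies in the gas phase, barriers from the separated molecules; both levels on geometries from B3LYP-D3(BJ)/def2-SVP. Between B3LYP-D3(BJ)/def2-SVP and ωB97M-V/def2-TZVP this step's barrier moves by +4.1 kcal/mol: from 10.6 kcal/mol to 14.7 kcal/mol. Over 107 steps of the class, computed alike, that change has a median of +4.4 kcal/mol; its middle eight tenths run from +3.4 kcal/mol to +6.1 kcal/mol: this step lies inside that span. The barrier at B3LYP-D3(BJ)/def2-SVP with the class's median added came within 1.7 kcal/mol of the barrier at ωB97M-V/def2-TZVP in eight of ten or more of these steps: allow for as much on a next step of the class. For this step too the sum came within the allowance: 15.0 kcal/mol, 0.3 kcal/mol from its barrier at ωB97M-V/def2-TZVP.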